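Student: What does the trifluoromethyl radical do to this substrate, and how high is the barrier?

Tutor: Begin with the drawing: `c1(ccc([N+]([O-])=O)cc1)[C@@H]1[C:1](C(=O)ON1C)=[CH2:5].F[C:8](F)F>>[O-][N+](c1ccc([C@@H]2[C:1]([CH2:5][C:8](F)(F)F)C(ON2C)=O)cc1)=O`. The substrate holds a five-membered ring of one nitrogen, one oxygen and three carbons, and a methyl group sits on the nitrogen. C5 is a methylene carbon with a double bond to C1. C1 is a ring atom, and its ring neighbours are the carbonyl carbon and a carbon that bears one hydrogen and the nitrophenyl group. C8 carries three fluorine atoms and is drawn as the radical centre. Compare the two sides of the arrow: C5-C8 is the new bond, and C5-C1 drops to a single bond. In the product the radical centre is drawn on C1. As drawn, the step is an addition of a carbon radical to the methylene carbon of an alkene that bears a carbonyl group.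

So there are two things to ask about the transition state. How far apart are C5 and C8 there, and how long is C5-C1? It shows a C5-C8 length of 2.46 Å in the transition state and C5-C1 measuring 1.33 Å at the transition state. Beside that, the substrate has C5-C1 of length 1.32 Å at the path's reactant end. The product has C5-C8 of length 1.52 Å at the end of the path and C5-C1 measuring 1.48 Å at the end of the path.

Now your second question: how high does the barrier lie, and where does the step come out? Here gas-phase electronic energy is meant, measured from the partners' complex. Behind both geometries and energies stands a neural network potential, OrbMol v2. The computation returns a barrier that comes to 1.9 kcal/mol. For the step as a whole, there is a reaction energy that comes to -39.7 kcal/mol between the path's two minima. The start is one located arrangement of the partners, in one conformer, which need not be the lowest. The potential approximates ωB97M-V/def2-TZVPD.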